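`COC(=O)[C:6]1=[CH:9][CH:1]=[CH:5][CH2:2][S:8]1>>COC(=O)[C:6](/[CH:9]=[CH:1]\[CH:5]=[CH2:2])=[S:8]`

`O=[N+]([O-])c1cccc([C:6]2=[CH:9][CH:1]=[CH:5][CH2:2][S:8]2)c1>>O=[N+]([O-])c1cccc([C:6](/[CH:9]=[CH:1]\[CH:5]=[CH2:2])=[S:8])c1`

The two reactions shown share their class: either one, taken from left to right as drawn, is a six-electron ring opening of a 2H-thiopyran, in which the bond from sulfur to the saturated ring carbon breaks, to an open-chain thiocarbonyl compound with a cis middle double bond.

Same in both the methoxycarbonyl member and the 3-nitrophenyl member: the left-hand side is a six-membered ring of five carbons and one sulfur. Inside that ring, S8 is bonded to C6 and to the methylene carbon C2, and the ring's two double bonds are C9-C6 and C5-C1. The right-hand side of each is an open chain, with S8 as the thiocarbonyl sulfur on C6 at one end and C2 as a terminal methylene at the other. Note for later: S8-C2 breaks, and that is the one connection lost, so the ring is open on the right. No new connection appears between atoms that were unbonded on the left. The remaining changes sit between atoms already bonded. S8-C6 rises to a double bond, C2-C5 rises to a double bond and C1-C9 rises to a double bond. C9-C6 drops to a single bond and C5-C1 drops to a single bond. The one group changed is the one on C6, an atom whose bonds change, and it stays on C6 on both sides. The methoxycarbonyl member has the ester group there, joined through its carbonyl carbon. The 3-nitrophenyl member has a benzene ring there, joined through a ring carbon, and its nitro group stands further off, meta to that link.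

For both members the reaction energy is taken between the reactant and the product, each at its lowest located minimum, right-hand side less left-hand side; two reaction energies within 1.0 kcal/mol of each other are too close to call; otherwise the more negative one is named as the lower; the same structures, those optimised in the gas phase, are used in both media; the level B3LYP-D3(BJ)/def2-SVP and electronic energy are common to the four reaction energies.

For the reaction energy in the gas phase the calculation returns 19.2 kcal/mol for the methoxycarbonyl member and 15.8 kcal/mol for the 3-nitrophenyl member; the difference comes to 3.4 kcal/mol, and the lower value belongs to the 3-nitrophenyl member.

In a conductor-like polarizable continuum model of toluene, 19.3 kcal/mol is computed as the reaction energy of the methoxycarbonyl member, 15.7 kcal/mol as that of the 3-nitrophenyl member, so that the 3-nitrophenyl member lies 3.6 kcal/mol lower.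

Run the 3-nitrophenyl member's reaction forwards and the methoxycarbonyl member's backwards, on paper: the energy of that exchange is the 3-nitrophenyl member's reaction energy less the methoxycarbonyl member's.

The step from the gas phase to the conductor-like model of toluene changes the reaction energy of the methoxycarbonyl member by +0.1 kcal/mol and that of the 3-nitrophenyl member by -0.1 kcal/mol; the difference between the two changes by 0.2 kcal/mol, from -3.4 kcal/mol to -3.6 kcal/mol.

In this class, where 222 pairs of 205 reactions are counted, this change of medium shifts a reaction energy by 0.7 kcal/mol and the difference within a pair by 0.3 kcal/mol, median sizes; in eight pairs out of ten the difference changes by at most 0.6 kcal/mol; of 181 pairs with a lower member in the gas phase, that member is still the lower in the conductor-like model of toluene in 177, the other one in none, and the call is too close in 4; this pair was itself counted.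

For a pair of the class that was not counted, the difference in the gas phase is kept as the estimate in the conductor-like model of toluene, with 0.6 kcal/mol either way covering eight cases out of ten; the lower member stays the lower in 177 of 181 pairs that can be ranked; one reaction energy alone shifts by 0.7 kcal/mol in the median, at least double the 0.3 kcal/mol of a difference; agreement between the two settings is counted; the accuracy of the continuum model is a separate matter.

In this pair the difference changes by 0.2 kcal/mol, within the rule's 0.6 kcal/mol; and the 3-nitrophenyl member keeps the lower reaction energy from the gas phase to the conductor-like model of toluene.

How often such an estimate holds was counted on some computed cases of the class; for further cases it may hold less often.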